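I start where the forecaster started. It could see the structures, the bonds that change, the level of theory and the medium. It could see no number from the calculation. I write the step down as drawn: `CC(C)(C)c1cccc(-[c:7]2[n:9][s:6][c:1](=O)[o:5]2)c1>>CC(C)(C)c1cccc([C:7]#[N+:9][S-:6])c1.O=[C:1]=[O:5]`

As drawn, from left to right, this step is a loss of carbon dioxide from a 1,3,4-oxathiazol-2-one to a nitrile sulfide.

I read the drawing before anything else. The ring has five atoms: C7, N9, S6, C1 and O5. C1 also carries a doubly bonded oxygen outside the ring. C7 carries the aryl ring, and that ring has a tert-butyl group at the meta position. Two ring bonds break: C7-O5 and S6-C1. That frees C1 with O5 and the outer oxygen as carbon dioxide. C7, N9 and S6 stay on the aryl ring as a chain. In the drawn product, N9 has a positive formal charge and S6 a negative one.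

Now the forecaster's route. The forecaster reasoned that the step would make no new bond and that the nitrile sulfide would be a high-energy product. It argued that the release of carbon dioxide should supply the drive. The forecaster concluded that this ring would need sustained heating to fall apart. The forecaster judged the tert-butyl group nearly innocent. It expected a barrier close to that of a plain phenyl compound.

Then the geometry. The forecaster reasoned that C7-O5 would be short and strong in the reactant. It reasoned that S6-C1 would be long and weak. It expected S6-C1 to stretch further in absolute terms at the transition state. The forecaster pictured the carbon dioxide fragment as still bent at that point. It concluded that the transition state would be central.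

I go to the calculation now. What follows is electronic energy at ωB97M-V/def2-TZVP on geometries from B3LYP-D3(BJ)/def2-SVP in the gas phase wherever nothing else is named, with each barrier counted from the reactant at its lowest located minimum.

I take the two ends of the step. Between them stands a reaction energy of 21.6 kcal/mol in electronic energy between the separate, relaxed molecules of the two sides at ωB97M-V/def2-TZVP//B3LYP-D3(BJ)/def2-SVP in the gas phase.

Next I want the climb. The computed path has a 40.8 kcal/mol barrier in electronic energy above the reactant at its lowest located minimum at ωB97M-V/def2-TZVP//B3LYP-D3(BJ)/def2-SVP in the gas phase. The blind forecast of 33.0 kcal/mol for the barrier in electronic energy above the reactant at its lowest located minimum at ωB97M-V/def2-TZVP//B3LYP-D3(BJ)/def2-SVP in the gas phase was 7.8 kcal/mol too low.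

Now the two breaking bonds, one at a time. The reactant has a C7-O5 distance of 1.37 Å at the reactant end of the path. The optimised saddle point has a C7-O5 distance of 2.06 Å at the transition state. The forecast of 1.95 Å for C7-O5 was 0.11 Å too short, which counts as a hit.

On to the sulfur side of the ring. The reactant has an S6-C1 distance of 1.79 Å at the reactant end of the path. The saddle point has an S6-C1 distance of 2.18 Å at the transition state. The forecast of 2.35 Å for S6-C1 was 0.17 Å too long. The guess that S6-C1 would stretch further does not hold: it is still the longer bond, but C7-O5 has lengthened more.

Lengths alone leave me short, so I move to bonding. The bond orders are of Wiberg's kind, in the IAO basis and the charges are IAO charges, at B3LYP-D3(BJ)/def2-SVP. The saddle point carries a C7-O5 bond order of 0.27 at the transition state and an S6-C1 bond order of 0.53. Two of the bonds that stay have a C7-N9 bond order of 2.22 and a C1-O5 bond order of 1.54.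

Charges come next, each beside its reactant value. For the ring oxygen I have O5 with a charge of -0.30 e at the reactant end of the path and then O5 with a charge of -0.44 e at the transition state. For the sulfur I have S6 with a charge of 0.35 e at the reactant end of the path and then S6 with a charge of 0.11 e at the transition state.

How far has each breaking bond come? C7-O5 has made 74% of its change in bond order. S6-C1 has made 49% of its change in bond order. Along the path C7-O5 changes before S6-C1. The path has a single stage.

One question remains: where on the path does the saddle point stand? The two breaking bonds have made 62% of their change in bond order on average at the transition state. The blind forecast that the transition state would be central does not hold: this is a late transition state.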